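The forecaster had the drawings, the list of bonds that change, and the level and medium of the calculation. It had no energy, no length and no charge from the calculation. This is the step it saw: `[BH3-:9][NH3+:5].COC[C@H](C)[CH:4]=[O:3]>>[BH2:9][NH2:5].COC[C@H](C)[CH2:4][OH:3]`.

As drawn, from left to right, this step is a transfer of two hydrogens from an amine borane to a carbonyl group.

Partner A is `[BH3-:9][NH3+:5]`, which bears N5, H9, H5 and B9, and partner B is `COC[C@H](C)[CH:4]=[O:3]`, which bears O3 and C4.

In partner A, B9 and N5 are joined, B9 carries H9 and N5 carries H5. In partner B, C4 is double-bonded to O3 and carries one hydrogen of its own. The carbon next to C4 bears a methyl group and a methoxymethyl group. On the product side, the aldehyde has become a primary alcohol, with the former H9 on C4 and the former H5 on O3. Boron and nitrogen stay joined, with two hydrogens left on each. H9-C4 forms and H5-O3 forms, while B9-H9 breaks and H5-N5 breaks. C4-O3 drops to a single bond.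

The forecaster reasoned that the hydrogen on boron should carry negative charge and should head for C4 as the electrophilic site. It thought this hydride transfer would drive the step. The forecaster argued that O3 would become strongly basic only once the hydride had begun to push electron density onto the carbonyl. It expected the proton on nitrogen to come along behind for that reason. The forecaster pictured H9-C4 as partly formed at the transition state, and it pictured H5-N5 as still close to its normal length. It judged the aldehyde an open and reactive carbonyl. It judged the cost of stretching the boron bond and organising the partners against the gain from the new bonds, and it concluded with a figure for the barrier. It expected the transition state to be central overall, with the hydride transfer advanced and the proton transfer still behind.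

Now for the calculation, and for how high the step stands. The level is ωB97M-V/def2-TZVP//B3LYP-D3(BJ)/def2-SVP in the gas phase and the energies are given in electronic energy with zero-point energy, unless something else is named; a barrier is counted from the separated molecules. The path runs in one stage. In the calculation, on the geometries optimised at B3LYP-D3(BJ)/def2-SVP, the saddle point's and those of the minima on both sides, the barrier in electronic energy with zero-point energy above the separated molecules in the gas phase comes to 6.6 kcal/mol at B3LYP/6-31G(d), 2.5 kcal/mol at ωB97X-D/6-311+G(d,p), 3.3 kcal/mol at ωB97X-D/def2-TZVP and 4.5 kcal/mol at ωB97M-V/def2-TZVP. The blind forecast of 21.0 kcal/mol for the barrier in electronic energy with zero-point energy above the separated molecules at ωB97M-V/def2-TZVP//B3LYP-D3(BJ)/def2-SVP in the gas phase lies 16.5 kcal/mol over the calculated value.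

What the two partners pay at the saddle point comes next. The electronic distortion energy of partner A at B3LYP-D3(BJ)/def2-SVP in the gas phase, 18.9 kcal/mol, is larger than that of partner B, 14.3 kcal/mol. Against that stands an electronic interaction energy of -34.0 kcal/mol between the two distorted partners at the transition state at B3LYP-D3(BJ)/def2-SVP in the gas phase. Across the arrow comes a reaction energy of -23.4 kcal/mol in electronic energy with zero-point energy between the separate, relaxed molecules of the two sides at ωB97M-V/def2-TZVP//B3LYP-D3(BJ)/def2-SVP in the gas phase.

Now the shape of the saddle point. On the carbon side, the optimised structure has H9-C4 measuring 1.42 Å at the transition state. The forecast of 1.45 Å for H9-C4 is 0.03 Å longer than the calculated value and counts as a hit. On the nitrogen side, partner A starts with H5-N5 measuring 1.04 Å at the reactant end of the path. The saddle point has H5-N5 measuring 1.15 Å at the transition state. The forecast of 1.15 Å for H5-N5 is exactly the calculated value and counts as a hit. The same structure has H5-O3 measuring 1.36 Å and B9-H9 measuring 1.35 Å.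

The bond orders are of Wiberg's kind, in the IAO basis and the charges are IAO charges, at B3LYP-D3(BJ)/def2-SVP. Across the carbonyl the saddle point shows a C4-O3 bond order of 1.39 at the transition state, and between boron and nitrogen it shows a B9-N5 bond order of 0.91. As for the charge between the partners, partner A has given up 0.24 e of charge at the transition state, and partner B has taken up 0.24 e of charge at the transition state.

Bond by bond, H9-C4 has made 42% of its change in bond order at the transition state, and H5-O3 has made 28% of its change in bond order. Of the bonds that break, B9-H9 has made 44% of its change in bond order, and H5-N5 has made 28% of its change in bond order. On average the four forming and breaking bonds stand at 36% of their change in bond order. The calculation also gives a synchronicity of 0.86 at the transition state. The blind forecast that the transition state would be central does not hold: the transition state is early.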